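`C[C:7](C)(c1ccc(F)cc1)[c:1]1[n:3][o:6][c:5](=O)[o:9]1>>C[C:7](C)(c1ccc(F)cc1)[N:3]=[C:1]=[O:9].O=[C:5]=[O:6]`

`C[C:7](C)(C=O)[c:1]1[n:3][o:6][c:5](=O)[o:9]1>>C[C:7](C)(C=O)[N:3]=[C:1]=[O:9].O=[C:5]=[O:6]`

The two reactions shown share their class: either one, taken from left to right as drawn, is a loss of carbon dioxide from a dioxazolone to an isocyanate (the Lossen type).

The single change between the two structures lies on C7: the 4-fluorophenyl member carries a 4-fluorophenyl group there, and the formyl member carries a formyl group. On the left-hand side of each reaction stands one molecule, a five-membered dioxazolone ring of C1, N3, O6, C5 and O9, with a carbonyl oxygen outside the ring on C5. C7 is attached to C1 of this ring and bears two methyl groups as well as the varied group. On the right-hand side stand two molecules: an isocyanate, in which C7 carries the chain of N3, C1 and O9, and carbon dioxide, built from C5, O6 and the carbonyl oxygen of C5. The bond changes are the same for both members. C7-N3 forms as a new bond. C7-C1 breaks, N3-O6 breaks and C5-O9 breaks. C1-O9 rises to a double bond, and O6-C5 rises to a double bond. The varied group is bonded directly to C7, an atom whose bonds change, on each side of the reaction. Through C7, it stands two bonds from C1 on the left-hand side and two bonds from N3 on the right-hand side.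

The same structures, optimised at B3LYP-D3(BJ)/def2-SVP, are used for both kinds of energy, and the harmonic frequencies come from that level; lower means further towards the negative; at 1.0 kcal/mol or less apart, two reaction energies are too close to call; for both members the reaction energy is taken between the separate, relaxed molecules of the two sides, right-hand side less left-hand side; only the kind of energy changes; level and medium stay B3LYP-D3(BJ)/def2-SVP and the gas phase; the conditions behind a free energy are an ideal gas at 1 atm for each molecule, and 298.15 K; where one molecule becomes two, vibration is traded for the free motion of a further molecule, and the entropy so gained puts the reaction energy in free energy below the electronic one.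

The reaction energies in electronic energy are -41.7 kcal/mol (the 4-fluorophenyl member) and -43.9 kcal/mol (the formyl member): a difference of 2.2 kcal/mol, and the formyl member lies lower.

In free energy, -56.3 kcal/mol is computed as the reaction energy of the 4-fluorophenyl member, -57.7 kcal/mol as that of the formyl member; the difference comes to 1.4 kcal/mol, and the lower value belongs to the formyl member.

The formyl member's reaction energy less the 4-fluorophenyl member's equals the energy of an exchange on paper, in which the formyl member's reaction runs forwards and the 4-fluorophenyl member's backwards.

On going from electronic energy to free energy the reaction energy of the 4-fluorophenyl member shifts by -14.6 kcal/mol, the one of the formyl member by -13.8 kcal/mol; with its sign, the difference is -2.2 kcal/mol before and -1.4 kcal/mol after the change, 0.8 kcal/mol apart.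

The count for this class covers 269 pairs built from 190 reactions: the median shift of a reaction energy is 14.1 kcal/mol in size, the median change of a difference 0.3 kcal/mol; eight in ten differences change by 0.6 kcal/mol or less; of 104 pairs with a lower member in electronic energy, that member is still the lower in free energy in 93, the other one in none, and the call is too close in 11; this pair was itself counted for the class.

If a pair is a new one of this class, carry the difference in electronic energy over unchanged; eight times out of ten the difference in free energy lies within 0.6 kcal/mol of that; the lower member stays the lower in 93 of 104 pairs that can be ranked; a difference changes by 0.3 kcal/mol in the median, a reaction energy on its own shifts by 14.1 kcal/mol: at least twice as much; what is measured is the change of the kind of energy, not the error of the harmonic treatment.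

Carried over unchanged, this pair's difference would be off by 0.8 kcal/mol, outside the 0.6 kcal/mol allowed; in electronic energy as in free energy, the lower reaction energy belongs to the formyl member.

How often such an estimate holds was counted on some computed cases of the class; for further cases it may hold less often.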